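`Clc1ccc([C:5]#[N+:2][S-:6])cc1.[CH2:4]=[CH2:3]`

I start with what sits on the reacting atoms. C5 carries a phenyl ring with chlorine at the para position. C5 is also bound to N2, and N2 to S6. N2 bears the formal positive charge, S6 the formal negative one. C3 and C4 carry hydrogens and nothing else.

The step as drawn is `Clc1ccc([C:5]#[N+:2][S-:6])cc1.[CH2:4]=[CH2:3]>>Clc1ccc([C:5]2=[N:2][S:6][CH2:3][CH2:4]2)cc1`.

The step drawn here, read from left to right, is a 1,3-dipolar cycloaddition of a nitrile sulfide to an alkene.

I read the bonds off the drawing. Two bonds form: C5-C4 and S6-C3. C4-C3 drops to a single bond. C5-N2 is drawn triple on the left and double on the right. The product ring has five atoms: C5, N2, S6, C3 and C4.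

The saddle point and the minima on both sides were optimised at B3LYP-D3(BJ)/def2-SVP in the gas phase. Every other level here is a single point on those geometries. How high is the barrier at the geometry's own level? How much does that number differ at the others? I fix the convention now: barriers are counted from the separated molecules; unless something else is named they are given in electronic energy, in the gas phase, at B3LYP-D3(BJ)/def2-SVP.

I take the shifts one at a time, and I begin with the dispersion term of the geometry's own level. At B3LYP-D3(BJ)/def2-SVP, in electronic energy, the D3(BJ) dispersion term lowers the barrier, counted from the separated molecules, by 6.7 kcal/mol.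

Next I keep the basis set and change the functional. In electronic energy in the gas phase, the change from B3LYP-D3(BJ)/def2-SVP to PBE0-D3(BJ)/def2-SVP//B3LYP-D3(BJ)/def2-SVP moves the barrier, counted from the separated molecules, by 0.8 kcal/mol, which counts as about the same.

Now a new basis set comes in. In electronic energy in the gas phase, the change from B3LYP-D3(BJ)/def2-SVP to M06-2X/6-311+G(d,p)//B3LYP-D3(BJ)/def2-SVP raises the barrier, counted from the separated molecules, by 4.4 kcal/mol.

That basis set stays. In electronic energy in the gas phase, the change from B3LYP-D3(BJ)/def2-SVP to ωB97X-D/6-311+G(d,p)//B3LYP-D3(BJ)/def2-SVP raises the barrier, counted from the separated molecules, by 4.9 kcal/mol.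

One more shift remains. In electronic energy in the gas phase, the change from B3LYP-D3(BJ)/def2-SVP to ωB97M-V/def2-TZVP//B3LYP-D3(BJ)/def2-SVP raises the barrier, counted from the separated molecules, by 4.2 kcal/mol.

Now I write down the barriers themselves, in the same order. I begin with the geometry's own level, which has a barrier of 3.7 kcal/mol in electronic energy above the separated molecules at B3LYP-D3(BJ)/def2-SVP in the gas phase. With its dispersion term removed, that level carries a barrier of 10.4 kcal/mol in electronic energy above the separated molecules at B3LYP/def2-SVP//B3LYP-D3(BJ)/def2-SVP in the gas phase. Then comes a barrier of 2.9 kcal/mol in electronic energy above the separated molecules at PBE0-D3(BJ)/def2-SVP//B3LYP-D3(BJ)/def2-SVP in the gas phase. Next I note a barrier of 8.0 kcal/mol in electronic energy above the separated molecules at M06-2X/6-311+G(d,p)//B3LYP-D3(BJ)/def2-SVP in the gas phase. After that I have a barrier of 8.6 kcal/mol in electronic energy above the separated molecules at ωB97X-D/6-311+G(d,p)//B3LYP-D3(BJ)/def2-SVP in the gas phase. The closing entry is a barrier of 7.9 kcal/mol in electronic energy above the separated molecules at ωB97M-V/def2-TZVP//B3LYP-D3(BJ)/def2-SVP in the gas phase.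

Now the other end of the path. What separates `Clc1ccc(C2=NSCC2)cc1` from the two reactants in energy? I keep the same order of levels. The geometry's own level has a reaction energy in electronic energy between the separate, relaxed molecules of the two sides at B3LYP-D3(BJ)/def2-SVP in the gas phase that comes to -46.2 kcal/mol. With its dispersion term removed, that level carries a reaction energy in electronic energy between the separate, relaxed molecules of the two sides at B3LYP/def2-SVP//B3LYP-D3(BJ)/def2-SVP in the gas phase that comes to -39.5 kcal/mol. Then comes a reaction energy in electronic energy between the separate, relaxed molecules of the two sides at PBE0-D3(BJ)/def2-SVP//B3LYP-D3(BJ)/def2-SVP in the gas phase that comes to -55.8 kcal/mol. Next I note a reaction energy in electronic energy between the separate, relaxed molecules of the two sides at M06-2X/6-311+G(d,p)//B3LYP-D3(BJ)/def2-SVP in the gas phase that comes to -49.7 kcal/mol. After that I have a reaction energy in electronic energy between the separate, relaxed molecules of the two sides at ωB97X-D/6-311+G(d,p)//B3LYP-D3(BJ)/def2-SVP in the gas phase that comes to -51.3 kcal/mol. The closing entry is a reaction energy in electronic energy between the separate, relaxed molecules of the two sides at ωB97M-V/def2-TZVP//B3LYP-D3(BJ)/def2-SVP in the gas phase that comes to -53.9 kcal/mol.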